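Student: How far along its path does the saddle point of this step lie, and does that go with the other steps of its class?

Tutor: Begin with the drawing, and with what sits on or next to the reacting atoms: `FC(F)(F)C[C:4]#[CH:3].C[BH:9]C>>C[B:9](C)/[CH:3]=[CH:4]/CC(F)(F)F`. On the left stand two molecules. The alkyne `[CH:3]#[C:4]CC(F)(F)F` has a triple bond at the end of its chain: C3 is the end carbon and carries one hydrogen, and C4, the inner carbon, carries a methylene group. That methylene in turn carries a trifluoromethyl group, one carbon removed from C4. No fluorine sits on a reacting atom or on a direct neighbour of one. The other molecule, `C[BH:9]C`, is dimethylborane: the boron atom B9 carries two methyl groups and one hydrogen, H9. Boron has three neighbours here, and neither molecule bears a formal charge.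

As drawn, from left to right, this step is a hydroboration of an alkyne by a free monomeric borane, boron and hydrogen adding to one side over four centres.

Now follow the atoms across to the product, `C[B:9](C)/[CH:3]=[CH:4]/CC(F)(F)F`. C3-B9 forms, joining boron to the end carbon of the alkyne. C4-H9 forms, placing the hydrogen on the inner carbon, the one with the methylene. B9-H9 breaks. That makes two new bonds and one lost, among the four atoms C3, C4, B9 and H9. Between C3 and C4 the drawing passes from a triple bond to a double bond. Around these atoms the groups stay where they were: C3 keeps its hydrogen, C4 keeps its methylene with the trifluoromethyl group on it, and B9 keeps both methyl groups. Boron again has three neighbours in the product, the two methyl carbons and C3. The double bond is drawn trans, with B9 on C3 and the methylene on C4 on opposite sides of it.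

The calculation followed the path from the saddle point down to both ends. The question is then what share of its change each of C3-B9, C4-H9 and B9-H9 has made at the saddle point, and where that places this step among its class.

A bond's progress is the share made of its change in Wiberg bond order from end to end of the path; the energies, electronic, in the gas phase, at B3LYP-D3(BJ)/def2-SVP, count from the complex of the two partners. The step has a barrier of 6.4 kcal/mol and a reaction energy of -51.4 kcal/mol. The saddle point in numbers: C3-B9 1.78 Å (bond order 0.54), C4-H9 1.85 Å (bond order 0.12) and B9-H9 1.25 Å (bond order 0.76). At the saddle point the three forming and breaking bonds have come 28% of their way on the mean; its class, 92 steps computed alike, has a median of 28%, with eight of ten from 21% to 34%: this step lies inside that span. Cut in two at their median reaction energy, -48.9 kcal/mol, these steps part so: the more downhill half has its saddle points at a median of 26%, the other half at 29%: 3 points apart, the more downhill half the less far along, but step by step the tie is weak (a correlation of +0.27 between reaction energy and progress; under +0.50): in this class the two halves do not part clearly; this step is of the more downhill half. Three classes, computed alike and ordered by their median reaction energies, each with that median and, behind it, the median of how far the bonds have come at its saddle points: this step's own class, 92 steps: -48.9 kcal/mol, 28%; 44 steps of the kind an uncatalysed four-centre hydrosilylation of carbon dioxide: -12.1 kcal/mol, 49%; 184 steps of the kind a [1,5]-sigmatropic shift of an acyl group around a cyclopentadiene ring: -2.7 kcal/mol, 49%. In this step's class the bonds have come within 7 points of the class's median in eight of ten or more of the steps: so much to allow for on a next step of the class.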